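Bonds to settle in `C/[N:7]=[CH:4]/[C:8](C=O)=[C:3](/C)[CH3:5]>>C[NH:7]/[CH:4]=[C:8](/C=O)[C:3](C)=[CH2:5]`: H5-N7 has to be made and H5-C5 has to be broken. The step drawn here, read from left to right, is a [1,5] sigmatropic shift of hydrogen from a methyl group, cis to the imine carbon and facing the lone pair of nitrogen, to the nitrogen of a 1-azadiene, giving a dienamine. On the left stands the azadiene, an open chain with C4-N7 and C3-C8 as its two double bonds and C8-C4 as the single bond between them. On the right stands the dienamine, also an open chain, in which N7 is an amine nitrogen carrying the former H5. Neither molecule has a ring or a formal charge. At the reacting atoms, C5 is the carbon of one of two methyl groups on C3, N7 bears a methyl group of its own, and C8 bears an aldehyde group. With H5 gone, C5 is a terminal methylene carbon, and C5-C3 rises to a double bond. C3-C8 drops to a single bond. C8-C4 rises to a double bond. C4-N7 drops to a single bond. The level is B3LYP-D3(BJ)/def2-SVP in the gas phase, for geometries and harmonic frequencies too; throughout this class one molecule becomes another; for both reaction energies the reactant side's energy is taken off the product side's: a difference between the reactant and the product, each at its lowest located minimum; 298.15 K, every species an ideal gas at 1 atm. The electronic reaction energy of this step, -4.5 kcal/mol, becomes -3.6 kcal/mol in free energy: the correction amounts to +0.9 kcal/mol. The entropy term alone comes to +0.1 kcal/mol: as many molecules leave as entered, and what changes is mostly vibration; the rest of the correction, +0.8 kcal/mol, is zero-point energy and thermal enthalpy. Over all 14,077 computed steps in which one molecule becomes another, whatever their class, none larger than 26 non-hydrogen atoms, around a median of 0.0 kcal/mol, four in five of the corrections lie from -1.7 kcal/mol to +2.8 kcal/mol; for a step whose class is not counted, that gives: the electronic reaction energy as it stands, margin 2.8 kcal/mol. In this class by itself 71 steps are counted: a median correction of +1.2 kcal/mol, with four in five from +0.7 kcal/mol to +2.0 kcal/mol; the step told here stands inside that range. The reaction energy in free energy of a further step of this class is estimated by its electronic reaction energy plus 1.2 kcal/mol, the margin being 0.8 kcal/mol (how far that range reaches from its median); a margin here is on the correction alone, not on the reaction energy's own accuracy. This step by the coarser rule: -4.5 kcal/mol unchanged, against -3.6 kcal/mol from the calculation, a gap of 0.9 kcal/mol, inside that rule's margin of 2.8 kcal/mol. By the class's rule the estimate is -4.5 kcal/mol plus 1.2 kcal/mol, or -3.3 kcal/mol: a gap of 0.3 kcal/mol to the computed -3.6 kcal/mol, inside that rule's margin of 0.8 kcal/mol; the nearer estimate is the class's.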